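The bonds at stake in the reaction `CO[C:9]1=[C:11](C)[C@H:6]2[C:7](C(F)(F)F)=[CH:2][C@@H:8]1[C:5](=O)[O:3]2>>O=[C:5]=[O:3].CO[c:9]1[cH:8][cH:2][c:7](C(F)(F)F)[cH:6][c:11]1C` are C8-C5 and C6-O3, which have to break, and the ring bonds around C6 and C8, which change their order. As drawn, from left to right, this step is a retro-Diels-Alder loss of carbon dioxide from the bicyclic adduct of a 2-pyrone and an alkyne. The reactant `CO[C:9]1=[C:11](C)[C@@H:6]2[O:3][C:5](=O)[C@H:8]1[CH:2]=[C:7]2C(F)(F)F` is a bicyclic cyclic ester with two bridgehead carbons, C6 and C8, each bearing one hydrogen. Three two-atom bridges join these bridgeheads. One bridge consists of C9 and C11, joined by a double bond: C9, bonded to C8, bears a methoxy group, and C11, bonded to C6, bears a methyl group. Another consists of C2 and C7, also joined by a double bond: C2, bonded to C8, bears a hydrogen, and C7, bonded to C6, bears a trifluoromethyl group. The remaining bridge is the ester unit: the carbonyl carbon C5 is bonded to C8, and the oxygen O3 links C5 to C6. The carbons C6, C7, C2, C8, C9 and C11 make up a six-membered ring, and the ester unit spans this ring between C6 and C8. In this step C8-C5 breaks and C6-O3 breaks, and nothing else joins the ester unit to the ring. The unit leaves as carbon dioxide, `O=[C:5]=[O:3]`, in which O3-C5 rises to a double bond beside the carbonyl group of C5. In the ring, C8-C2, C8-C9, C7-C6 and C6-C11 gain double-bond character, while C2-C7 and C9-C11 drop in order from the double bonds drawn in the reactant. Every change besides the two breaks lies between atoms already bonded to each other. What is new in `CO[c:9]1[cH:8][cH:2][c:7](C(F)(F)F)[cH:6][c:11]1C` is the benzene ring, with the trifluoromethyl group on C7 para to the methoxy group on C9 and the methyl group on C11 next to that methoxy group; C6, C2 and C8 each bear a hydrogen. Both barriers count from the reactant at its lowest located minimum, at B3LYP-D3(BJ)/def2-SVP, with geometries and harmonic frequencies of that level, as an ideal gas at 298.15 K and 1 atm; in this class one molecule passes through the saddle point. The Gibbs free energy of activation is the electronic barrier plus the changes in zero-point energy and thermal enthalpy, plus the entropy term, which is minus the temperature times the change in entropy. This reaction's barrier: 11.7 kcal/mol in electronic energy, 10.2 kcal/mol in free energy; the correction is -1.5 kcal/mol. In the 163 reactions counted for this class the median correction is -1.9 kcal/mol, four in five from -2.2 kcal/mol to -1.5 kcal/mol; here it lies at the upper end of that range. A margin of 0.4 kcal/mol around the electronic barrier less 1.9 kcal/mol took in at least four in five of these reactions: keep it for a further reaction. 11.7 kcal/mol less 1.9 kcal/mol leaves 9.8 kcal/mol; computed: 10.2 kcal/mol; the gap, 0.4 kcal/mol, lies inside the margin.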